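Begin with what the forecaster could see: the structures, the bonds that change, the level, the medium and the question asked. No number from the calculation reached it. You start from the same place, so here is the reaction as drawn: `C[CH:8](O)/[CH:4]=[CH:5]\[N:2]=[N:7]/[H]>>C[CH2:8]O.[CH:5]#[CH:4].[N:7]#[N:2]`.

Read the left side along the chain. H7 sits on N7, and N7 is doubly bonded to N2. N2 is bonded to C5, C5 is doubly bonded to C4, and C4 is bonded to C8. C8 carries a hydroxyl group and a methyl group. On the right stand three separate molecules, and one of them is dinitrogen. Which bonds must change? C8-H7 forms, and N7-H7, C5-N2 and C8-C4 break. As drawn, N2-N7 and C5-C4 each go from a double bond to a triple bond.

What can you reason from that alone? The forecaster pictured one cyclic fragmentation through a ring of six atoms. It reasoned that H7 would pass from N7 to C8 while C8-C4 and C5-N2 let go. The forecaster thought that the oxygen on C8 would ease the stretch at that carbon. It argued that the escaping dinitrogen would supply the driving force and that the step should release a great deal of energy. The forecaster concluded that both features would bring the barrier down, and it guessed a figure for that barrier. It expected a strongly exothermic step to pass through an early transition state. The two breaking bonds should then be only moderately stretched, and the forecaster guessed a length for each of them.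

How high is the pass, then? First the convention: energies are given in electronic energy at M06-2X/def2-TZVP//B3LYP-D3(BJ)/def2-SVP in the gas phase, unless something else is named, and a barrier is counted from the minimum at the reactant end of the path. With the saddle point and the minima on both sides kept as optimised at B3LYP-D3(BJ)/def2-SVP, the barrier in electronic energy above the minimum at the reactant end of the path in the gas phase comes to 73.1 kcal/mol at B3LYP-D3(BJ)/def2-SVP, 77.2 kcal/mol at ωB97M-V/def2-TZVP and 75.6 kcal/mol at M06-2X/def2-TZVP. The blind forecast of 31.0 kcal/mol for the barrier in electronic energy above the minimum at the reactant end of the path at M06-2X/def2-TZVP//B3LYP-D3(BJ)/def2-SVP in the gas phase was 44.6 kcal/mol too low. And the two ends of the path? Next comes a reaction energy in electronic energy between the minima at the two ends of the path at M06-2X/def2-TZVP//B3LYP-D3(BJ)/def2-SVP in the gas phase that comes to -20.6 kcal/mol.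

Now walk along the breaking bonds, starting with the link between the nitrogen pair and the carbon pair. The optimised structures have C5-N2 at 1.41 Å at the reactant end of the path and C5-N2 at 1.78 Å at the transition state. The forecast of 1.72 Å for C5-N2 was 0.06 Å too short, which counts as a hit.

Move on to the carbon-carbon bond on the other side of the ring. Here the calculation has C8-C4 at 1.51 Å at the reactant end of the path and C8-C4 at 2.26 Å at the transition state. The forecast of 2.02 Å for C8-C4 was 0.24 Å too short.

Where is H7 on its way across? The path opens with N7-H7 at 1.05 Å at the reactant end of the path and closes with C8-H7 at 1.11 Å at the product end of the path. The saddle point itself has N7-H7 at 1.20 Å at the transition state and C8-H7 at 1.44 Å.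

Lengths are one measure, and you can also count electrons between atoms. For that, note that the bond orders are of Wiberg's kind, in the IAO basis and the charges are IAO charges, at B3LYP-D3(BJ)/def2-SVP. Around H7 you find a bond order of 0.34 for C8-H7 at the transition state and a bond order of 0.55 for N7-H7. The two skeleton bonds that break show a bond order of 0.61 for C5-N2 and a bond order of 0.37 for C8-C4. The two bonds drawn as triple on the right show a bond order of 2.27 for N2-N7 and a bond order of 2.30 for C5-C4.

What about the charges? The carbon C5 carries -0.07 e on C5 at the reactant end of the path and then -0.16 e on C5 at the transition state. The nitrogen N7 carries -0.24 e on N7 at the reactant end of the path and then -0.16 e on N7 at the transition state.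

How far has each bond come at the saddle point? C5-N2 stands at 44% of its change in bond order, and C8-C4 stands at 63% of its change in bond order. For the hydrogen, C8-H7 stands at 36% of its change in bond order, and N7-H7 stands at 36% of its change in bond order. Compare the carbon-carbon bond with both of these: at the transition state, C8-H7 is less advanced than C8-C4, and C8-C4 is further along than N7-H7 at the transition state. You can also follow the whole path: along the path C5-N2 and N7-H7 change together, and along the path the bonds change in one stage. Over the set, the four forming and breaking bonds have made 45% of their change in bond order on average at the transition state. The blind forecast that the transition state would be early does not hold: the transition state is central.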